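Start with what the drawing shows. The azine `COc1ccccn1` has a ring of six atoms. With labels it reads `COc1cccc[n:4]1`: the ring carbon on one side of N4 carries a methoxy group, and the ring carbon on the other side of N4 carries only hydrogen. The bromide `C=CC[CH2:8][Br:7]` has Br7 on the methylene carbon C8, and a second methylene group stands between C8 and the terminal double bond. The whole change as drawn is `COc1cccc[n:4]1.C=CC[CH2:8][Br:7]>>C=CC[CH2:8][n+:4]1ccccc1OC.[Br-:7]`. N4-C8 forms and C8-Br7 breaks, so two neutral molecules give a ring cation with a positive charge on N4 and a bromide ion. As drawn, from left to right, this step is a Menshutkin-type alkylation of an azine at nitrogen by an alkyl halide.

From these structures the forecaster reasoned that the oxygen beside N4 would get in the way of the incoming chain. The forecaster thought that the same oxygen would pull some electron density away from N4. The forecaster judged that the double bond would give C8 no help, so that C8 should behave like a plain primary bromide. The forecaster concluded that both effects at N4 would raise the barrier. The forecaster pictured one smooth stage through a single transition state, with no intermediate. It reasoned that charge would separate as the step went on, so the transition state should lie late. The break of C8-Br7 was expected to run ahead of the formation of N4-C8 along the path.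

Now the path itself, from the reactant end onward. Barriers are counted from the complex of the two partners; the geometries were optimised in that medium too; unless something else is named they are given in electronic energy, in a conductor-like polarizable continuum model of acetonitrile, at B3LYP-D3(BJ)/ma-def2-SVP (with p functions on hydrogen). The bond orders are of Wiberg's kind, in the IAO basis. The atoms to watch are N4, C8 and Br7. 1% into the stretch of the path in which the bonds change, the electronic energy at B3LYP-D3(BJ)/ma-def2-SVP (with p functions on hydrogen) in a conductor-like polarizable continuum model of acetonitrile stands at 8.3 kcal/mol above the complex of the two partners; N4-C8 is 2.66 Å long (bond order 0.04), C8-Br7 is 2.08 Å long (0.89).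

Where does the transition state lie? The transition state lies at 42% of the stretch of the path in which the bonds change. The blind forecast that the transition state would be late does not hold: judged by how far the bond changes have come, the transition state is early.

And how high is that point? The calculation gives a 16.3 kcal/mol barrier in electronic energy above the complex of the two partners at B3LYP-D3(BJ)/ma-def2-SVP (with p functions on hydrogen) in a conductor-like polarizable continuum model of acetonitrile. Beside it stands a 20.8 kcal/mol barrier in electronic energy above the complex of the two partners at ωB97M-V/def2-TZVP//B3LYP-D3(BJ)/ma-def2-SVP (with p functions on hydrogen) in a conductor-like polarizable continuum model of acetonitrile. The blind forecast of 24.0 kcal/mol for the barrier in electronic energy above the complex of the two partners at B3LYP-D3(BJ)/ma-def2-SVP (with p functions on hydrogen) in a conductor-like polarizable continuum model of acetonitrile came out 7.7 kcal/mol too high.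

Do the bonds change together or one after the other? The blind forecast that C8-Br7 would change before N4-C8 along the path holds: along the path C8-Br7 changes before N4-C8. C8-Br7 is half changed at 43% of the stretch of the path in which the bonds change, and N4-C8 is half changed at 59% of that stretch. C8-Br7 is further along than N4-C8 at the transition state. As for the shape of the profile, the blind forecast that the path would run in one stage holds: the path has a single stage.

Now N4-C8 and C8-Br7 once more. 77% into the stretch of the path in which the bonds change, the electronic energy at B3LYP-D3(BJ)/ma-def2-SVP (with p functions on hydrogen) in a conductor-like polarizable continuum model of acetonitrile stands at 5.4 kcal/mol above the complex of the two partners; N4-C8 is 1.87 Å long (bond order 0.67), C8-Br7 is 2.83 Å long (0.11). The point at 77% of that stretch is not the path's end: its energy stands 26.9 kcal/mol above the minimum at the product end of the path. The step comes with a reaction energy in electronic energy between the minima at the two ends of the path at B3LYP-D3(BJ)/ma-def2-SVP (with p functions on hydrogen) in a conductor-like polarizable continuum model of acetonitrile that comes to -21.5 kcal/mol.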